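Which bonds change in `C[N-:7][N+:4]#[C:6]C(F)(F)F.Clc1cccc([C:1]#[N:9])c1>>C[n:7]1[n:4][c:6](C(F)(F)F)[n:9][c:1]1-c1cccc(Cl)c1`, and how high is the barrier of this step? Two bonds have to form, C6-N9 and N7-C1, and none is lost outright: N4-N7, C6-N4 and N9-C1 stay in place between the same atoms. As drawn, from left to right, this step is a 1,3-dipolar cycloaddition of a nitrile imine to a nitrile. The nitrile imine is a chain of three heavy atoms, C6, N4 and N7. C6 bears a trifluoromethyl group and is joined to N4 by a triple bond as drawn. N4 carries the formal positive charge. N7 carries the formal negative charge and a methyl group, and it is joined to N4 by a single bond. The partner is a benzonitrile: its cyano group consists of C1 and N9, joined by a triple bond, and C1 stands on a benzene ring that bears a chlorine atom meta to it. Neither C1 nor N9 carries a formal charge. The two ends of the chain, C6 and N7, are the atoms that take up the cyano group: C6 bonds to N9, and N7 bonds to C1. What is new in the product is a five-membered triazole ring, closed by C6-N9 and N7-C1, with no formal charge left on N4 or N7. C6-N4 and N9-C1 are now ring bonds. C6 now bears the trifluoromethyl group, N4 and N9; C1 bears the chlorophenyl ring, N7 and N9; N7 bears the methyl group, N4 and C1. Barriers from the separated molecules, in electronic energy, in the gas phase, on geometries optimised at B3LYP-D3(BJ)/def2-SVP. This step's barrier is 10.9 kcal/mol at M06-2X/def2-TZVP and 8.6 kcal/mol at ωB97M-V/def2-TZVP: it moves by -2.3 kcal/mol. That move has a median of -1.9 kcal/mol in its class (32 steps computed alike) and runs from -2.3 kcal/mol to -1.3 kcal/mol in eight of ten: this step lies at the lower edge of that span. What to allow for on a next step of this class computed alike: 0.6 kcal/mol around the barrier at M06-2X/def2-TZVP with the class's median added, as in eight of ten or more of these steps. For this step the sum is 9.0 kcal/mol and the barrier at ωB97M-V/def2-TZVP 8.6 kcal/mol: 0.4 kcal/mol apart, within the allowance; without the median added the miss is 2.3 kcal/mol; this step is itself among the 32 steps counted.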